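`CC(=O)c1ccc([C-:8]([CH:6]=[CH2:7])[N+:9](C)=[CH2:1])cc1>>CC(=O)c1ccc([C:8]2=[CH:6][CH2:7][CH2:1][N:9]2C)cc1`

`C[Si](C)(C)[C-:8]([CH:6]=[CH2:7])[N+:9](C)=[CH2:1]>>C[Si](C)(C)[C:8]1=[CH:6][CH2:7][CH2:1][N:9]1C`

The two reactions drawn here belong to one class: read from left to right, each is a 1,5-electrocyclisation of a C-vinyl azomethine ylide.

The single change between the two structures is the group on C8. The 4-acetylphenyl member carries a benzene ring there, bonded to C8 through one ring carbon, with an acetyl group on the ring carbon opposite. The trimethylsilyl member has a silicon atom bonded directly to C8, with three methyl groups on the silicon. Everything else in the two reactants is the same. Each is an open chain of five atoms, C7, C6, C8, N9, C1, neutral overall, with a formal minus charge on C8 and a formal plus charge on N9. C6 and C7 are the vinyl group on C8, N9 has a methyl group, and C1 is a methylene end, drawn double-bonded to N9.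

Same reaction in both members: the two chain ends join and C1-C7 forms. No bond breaks. C8-C6 rises to a double bond, while N9-C1 and C6-C7 each drop to a single bond. The changed group sits on C8, an end of C8-C6 but of neither C1-C7 nor any bond that breaks; C8 keeps its three neighbours, and C6 stands between C8 and C7. Each product is a neutral five-membered ring of N9, C8, C6, C7 and C1, with the formal charges gone, the ring double bond at C8-C6, the methyl group on N9, and the changed group on C8, right next to the ring nitrogen.

No lower barrier is named where the two lie within 1.0 kcal/mol; the two barriers have the same kind of zero: the reactant at its lowest located minimum; both kinds of energy are computed on one set of geometries, optimised at B3LYP-D3(BJ)/def2-SVP, with the harmonic frequencies from there; the numbers compared are barriers at B3LYP-D3(BJ)/def2-SVP in the gas phase; a free energy here means 298.15 K and an ideal gas at 1 atm for every molecule.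

In electronic energy, the 4-acetylphenyl member has a barrier of 11.2 kcal/mol and the trimethylsilyl member one of 9.2 kcal/mol, a gap of 2.0 kcal/mol with the trimethylsilyl member as the lower.

For the 4-acetylphenyl member the barrier in free energy is 10.9 kcal/mol, for the trimethylsilyl member it is 8.6 kcal/mol, a gap of 2.3 kcal/mol with the trimethylsilyl member as the lower.

With the change of the kind of energy the 4-acetylphenyl member's barrier moves by -0.3 kcal/mol and the trimethylsilyl member's by -0.6 kcal/mol; the gap between the two, counted as the trimethylsilyl member's barrier less the 4-acetylphenyl member's, changes from -2.0 kcal/mol to -2.3 kcal/mol, by 0.3 kcal/mol.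

With 141 pairs of 99 reactions of this class counted, a single barrier moves by a median of 0.3 kcal/mol, the gap of a pair by a median of 0.3 kcal/mol, signs left aside; eight of ten gaps stay within 0.5 kcal/mol; counted over the 72 pairs whose gap is called in electronic energy: the same order in free energy in 69, the other order in none, too close to call in 3; the count takes in this pair too.

Should a further pair of this class come up, what the gap is in electronic energy serves as the estimate in free energy, and eight of ten stay within 0.5 kcal/mol of that; a barrier by itself moves by 0.3 kcal/mol in the median, no further than a gap (0.3 kcal/mol); how true the harmonic treatment is lies outside these numbers.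

This pair's own move of the gap, 0.3 kcal/mol, lies within the 0.5 kcal/mol that covers eight cases of ten; the trimethylsilyl member has the lower barrier in electronic energy and in free energy alike: the order holds.

How often such an estimate holds was counted on some computed cases of the class; for further cases it may hold less often.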